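`C[C:9](C)=[O+:6][O-:4].Fc1c(F)c(F)c(CC[SH:7])c(F)c1F`

Study notes, thiol plus carbonyl oxide. Start with the drawing. In the left partner three heavy atoms matter, C9, O6 and O4: C9 carries two methyl groups and a double bond to O6, O6 carries the formal plus charge, and O4, bonded to O6 alone, carries the formal minus. In the right partner S7 sits at the end of a two-carbon chain, with H7 on S7. That chain ends in a pentafluorophenyl ring.

The step as drawn: `C[C:9](C)=[O+:6][O-:4].Fc1c(F)c(F)c(CC[SH:7])c(F)c1F>>C[C:9](C)([O:6][OH:4])[S:7]CCc1c(F)c(F)c(F)c(F)c1F`.

The step drawn here, read from left to right, is an addition of the S-H bond of a single thiol molecule across a carbonyl oxide, computed in the gas phase.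

Reading the two sides against each other: C9-S7 forms, O4-H7 forms, S7-H7 breaks, and C9-O6 drops to a single bond. So two bonds form and one breaks. H7 changes partner from S7 to O4, while S7 lands on C9, at the other end of the chain of three heavy atoms. O6 keeps both of its neighbours, C9 and O4. Both formal charges are gone on the right-hand side, where C9 carries both methyl groups, O6 and S7, and O4 holds the former H7. The ring, its fluorine atoms and the two chain carbons are drawn alike on both sides. The drawing leaves open how high the climb is, where on the path the transition state sits, and how the changes in these bonds relate in time.

Conventions for these notes: unless the sentence names something else, read every energy as electronic energy at B3LYP-D3(BJ)/def2-SVP in the gas phase and every barrier as measured from the complex of the two partners. Also, bond orders are Wiberg bond orders in the IAO basis and charges are IAO charges.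

Walking the path from the reactant end, watch H7 on its way from S7 to O4, and watch C9 and S7: 25% into the stretch of the path in which the bonds change, the electronic energy at B3LYP-D3(BJ)/def2-SVP in the gas phase stands at 5.1 kcal/mol above the complex of the two partners; C9-S7 is 2.67 Å long (bond order 0.22), O4-H7 is 1.55 Å long (0.21), S7-H7 is 1.45 Å long (0.75).

Where does the transition state lie? 28% of the stretch of the path in which the bonds change lies before the transition state.

And how far have the bonds come at that saddle point? Early or late is judged here by the bond orders: on average the three forming and breaking bonds have come 25% of their way at the transition state (early under 40%, late over 60%), which makes it early; the place on the way, in per cent of the stretch, is a second measure.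

The climb to the transition state comes out as a 5.1 kcal/mol barrier in electronic energy above the complex of the two partners at B3LYP-D3(BJ)/def2-SVP in the gas phase. Right beside it stands a 5.6 kcal/mol barrier in electronic energy above the complex of the two partners at ωB97M-V/def2-TZVP//B3LYP-D3(BJ)/def2-SVP in the gas phase.

Do O4-H7 and S7-H7 change together or one after the other? Along the path O4-H7 and S7-H7 change together. In terms of position on the path, O4-H7 is half changed at 35% of the stretch of the path in which the bonds change, and S7-H7 is half changed at 36% of that stretch.

And where on the path does C9-S7 change? C9-S7 is half changed at 39% of that stretch. For the path as a whole, along the path the bonds change in one stage.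

Now back to C9, S7 and H7 on the far side of the transition state: 98% into the stretch of the path in which the bonds change, the electronic energy at B3LYP-D3(BJ)/def2-SVP in the gas phase stands at 22.6 kcal/mol below the complex of the two partners; C9-S7 is 2.01 Å long (bond order 0.87), O4-H7 is 0.99 Å long (0.78), S7-H7 is 2.21 Å long (0.10).

From the point at 98% of that stretch the energy has 4.0 kcal/mol yet to fall to the minimum at the product end of the path.

The calculation gives a reaction energy that comes to -26.6 kcal/mol in electronic energy between the minima at the two ends of the path at B3LYP-D3(BJ)/def2-SVP in the gas phase.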